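In `CC(C)O[C:9](=[O:7])[CH2:2][SiH:1](C)C>>CC(C)O[C:9]([O:7][SiH:1](C)C)=[CH2:2]`, the silicon atom Si1 carries one hydrogen and two methyl groups, and its remaining bond runs to the methylene carbon C2. On its other side C2 is joined to the carbonyl carbon C9 of an ester, whose alkoxy oxygen bears an isopropyl group.

The step drawn here, read from left to right, is a 1,3-shift of a silyl group from carbon to oxygen.

The reactant is an isopropyl acetate in which one hydrogen of the methyl carbon has been replaced by a dimethylsilyl group. Reactant and product are isomers: the step adds no atom and removes none, and neither structure carries a formal charge. Four atoms take part in the change, namely Si1, C2, C9 and O7. In the reactant they form an open chain, with Si1 bonded to C2, C2 bonded to C9, and C9 doubly bonded to O7. Silicon and the carbonyl oxygen stand at the two ends of this chain, and the drawing shows no bond between them.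

Four bonds change. Si1-C2 breaks, and Si1-O7 forms. C2-C9 rises to a double bond, and C9-O7 drops to a single bond. The hydrogen and the two methyl groups stay on Si1, and the two hydrogens stay on C2. The isopropoxy group stays on C9 through its oxygen.

What is new in the product is a terminal methylene carbon, C2, doubly bonded to C9. C9 now bears two singly bonded oxygens, the isopropoxy oxygen and O7, and O7 links C9 to the dimethylsilyl group.

In this class one molecule passes through the saddle point; level, geometries and harmonic frequencies: B3LYP-D3(BJ)/def2-SVP, gas phase; both barriers count from the reactant at its lowest located minimum.

Zero-point energy is what a molecule's vibrations keep at absolute zero; a barrier takes in its change from starting point to saddle point.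

In electronic energy 37.8 kcal/mol, with zero-point energy 36.8 kcal/mol: this reaction's correction comes to -1.0 kcal/mol.

Four in five of 135 counted reactions of the class show a correction from -1.2 kcal/mol to -0.8 kcal/mol, median -1.0 kcal/mol.

A margin of 0.2 kcal/mol around the electronic barrier less 1.0 kcal/mol took in at least four in five of these reactions: keep it for a further reaction.

37.8 kcal/mol less 1.0 kcal/mol leaves 36.8 kcal/mol; computed: 36.8 kcal/mol; the gap, 0.0 kcal/mol, lies inside the margin.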